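`c1coc(/[C:7](=[CH:1]/[CH:8]=[CH2:9])[CH:4]=[CH2:2])c1`

The reactant is an open chain of six carbon atoms that carries a furan ring as its one substituent. Read from end to end, the chain runs C2, C4, C7, C1, C8, C9, with drawn double bonds between C2 and C4, between C7 and C1, and between C8 and C9. The furan ring is joined to C7 through the carbon next to its oxygen, so the substituent stands on an inner atom of the chain. C7 bears no hydrogen, whereas C4, C1 and C8 bear one each. The two chain ends, C2 and C9, are methylene ends and carry no group other than their hydrogens. Between C7 and C2 lies one atom, C4; between C7 and C9 lie two atoms, C1 and C8. The substituent thus stands nearer to one chain end than to the other.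

The step as drawn is `c1coc(/[C:7](=[CH:1]/[CH:8]=[CH2:9])[CH:4]=[CH2:2])c1>>c1coc([C:7]2=[CH:4][CH2:2][CH2:9][CH:8]=[CH:1]2)c1`. The new bond C9-C2 forms and joins the two chain ends. C8-C1 rises to a double bond, and so does C7-C4. C9-C8, C1-C7 and C4-C2 each drop to a single bond. The product carries a six-membered carbon ring, with two double bonds in that ring. As drawn, the furan ring stands unchanged on C7 on both sides of the reaction.

The step drawn here, read from left to right, is a 6 pi electrocyclic ring closure.

The setting, unless another is named: electronic energy, B3LYP-D3(BJ)/def2-SVP, the gas phase, with a barrier measured from the minimum at the reactant end of the path. The bond orders are of Wiberg's kind, in the IAO basis.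

The atoms to look at along the path are the two methylene ends, C9 and C2: the point at 3% of the stretch of the path in which the bonds change has an electronic energy at B3LYP-D3(BJ)/def2-SVP in the gas phase of 13.2 kcal/mol above the minimum at the reactant end of the path, with 2.69 Å for C9-C2 (bond order 0.08).

Where does the transition state lie? The transition state comes at 44% of the stretch of the path in which the bonds change.

How high does it stand? The calculation gives a barrier that comes to 23.2 kcal/mol in electronic energy above the minimum at the reactant end of the path at B3LYP-D3(BJ)/def2-SVP in the gas phase. Beside it stands a barrier that comes to 26.0 kcal/mol in electronic energy above the minimum at the reactant end of the path at ωB97M-V/def2-TZVP//B3LYP-D3(BJ)/def2-SVP in the gas phase.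

Judged by how far the bond changes have come, the transition state is early. The path has a single stage.

At what point of the stretch does the new bond C9-C2 stand at the midpoint of its change? C9-C2 reaches half of its change at 50% of the stretch of the path in which the bonds change.

The same two atoms, C9 and C2, are the ones to read once again: the point at 77% of the stretch of the path in which the bonds change has an electronic energy at B3LYP-D3(BJ)/def2-SVP in the gas phase of 9.1 kcal/mol above the minimum at the reactant end of the path, with 1.91 Å for C9-C2 (bond order 0.85).

At 77% of that stretch the path is not yet at its end: the energy there lies 29.9 kcal/mol above the minimum at the product end of the path. The step has a reaction energy that comes to -20.8 kcal/mol in electronic energy between the minima at the two ends of the path at B3LYP-D3(BJ)/def2-SVP in the gas phase.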